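What the forecaster had in front of it was the drawing of the step, the bonds that change, the level and the medium. What it lacked was any number from the calculation. The step as drawn: `O/C(=C1\C(N[C@@H:1](C1=O)[C@H:5](c1ccc(O)cc1)[O:3][C:7](C)=[O:9])=O)[C@H](C[C@H](C/C(=C/CC)C)C)C>>C/C(=C\CC)C[C@@H](C[C@@H](/C(O)=C1\C(=O)/[C:1](NC1=O)=[CH:5]\c1ccc(cc1)O)C)C.C[C:7](=[O:3])[OH:9]`. The drawing shows a loss of acetic acid from an acetate.

The reactant has C1 in a ring, between the ring nitrogen and a ring ketone, with H1 on it. Bonded to C1 is C5, which carries a para-hydroxyphenyl ring and the acetate oxygen O3. In the acetate, O3 is joined to C7, and C7 carries the carbonyl oxygen O9. The drawing asks for three bond changes: O9-H1 forms, C5-O3 breaks and C1-H1 breaks. In the products C1-C5 turns into a double bond, O3-C7 rises to a double bond and C7-O9 becomes a single bond.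

The forecaster pictured O9 reaching back to take H1 from C1. The forecaster argued that the para-hydroxyphenyl ring on C5 should stabilise positive charge as the carbon-oxygen bond stretches. It reasoned that the ring ketone and the amide nitrogen should make H1 unusually acidic. The forecaster thought that the acyl group on C1 should disfavour a full cation at C5. It judged that charge separation in the gas phase should carry a penalty. The forecaster concluded that these pulls should balance at one figure for the barrier. The forecaster expected the benzylic stabilisation to stretch C5-O3 well beyond its length in simple esters. It reasoned that the acidic H1 should be transferred fairly far at the transition state and that O9-H1 should be short.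

Now to the calculation. OrbMol v2 (a neural network potential) provided geometries and energies. The potential mimics ωB97M-V with def2-TZVPD. Each electronic energy carries a correction from a small network taught on related steps at the potential's target DFT level. The scale is gas-phase free energy (298 K, 1 atm, Grimme's treatment of low modes), from the starting minimum.

For the whole step the computation yields an activation barrier of 37.0 kcal/mol. The blind guess of 35.0 kcal/mol for the barrier turned out 2.0 kcal/mol too low. The balance of the step is a reaction energy that comes to -1.5 kcal/mol between the two end minima, the products staying together as one complex. The barrier is that of a single starting conformer.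

Next come the bonds themselves. The bond orders are Wiberg's, from GFN2-xTB. Around H1, the saddle point shows a C1-H1 bond order of 0.40 in the transition state beside an O9-H1 bond order of 0.42. At C5 the same structure has a C5-O3 bond order of 0.36 beside a C1-C5 bond order of 1.20. Within the acetate unit come an O3-C7 bond order of 1.48 and a C7-O9 bond order of 1.41.

Lengths give a second reading of these bonds. At C1, the calculation returns C1-H1 of length 1.09 Å at the start of the path, and the saddle point has C1-H1 measuring 1.38 Å at the saddle point. On the benzylic carbon, the optimised structures give C5-O3 measuring 1.46 Å at the start of the path and C5-O3 measuring 1.92 Å in the transition structure. The guess of 2.15 Å for C5-O3 was 0.23 Å too long. On the oxygen side of H1, the acetic acid has O9-H1 at 0.97 Å at the path's product end, and the saddle point has O9-H1 measuring 1.24 Å in the transition structure. The forecast of 1.22 Å for O9-H1 turned out 0.02 Å too short. The thermal terms stem from the potential without the correction.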